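How much of this transition state can someone work out from the structures alone, before any calculation has been seen?

Begin with what the forecaster could see and what stayed hidden. The structures were in view, along with the bonds that change, the level, the medium and what was asked. Every number of the calculation stayed hidden. So let us read the structures as that forecaster had to read them. The step as drawn is `[F:6][C:8][F:7].CC(C)(c1cccc([N+](=O)[O-])c1)[C:9]#[CH:5]>>CC(C)(c1cccc([N+](=O)[O-])c1)[C:9]1=[CH:5][C@@:8]1([F:6])[F:7]`. As drawn, from left to right, this step is an addition of a singlet carbene to an alkyne (a cyclopropene forms). To name the players, partner A is `[F:6][C:8][F:7]`, which bears F6, F7 and C8, and partner B is `[CH:5]#[C:9]C(C)(C)c1cccc([N+](=O)[O-])c1`, which bears C5 and C9. C8 carries its two fluorines and nothing else. C5 carries only hydrogen. C9 carries a quaternary carbon with two methyl groups and an aryl ring, and that ring has a nitro group in the meta position. Two new bonds must form at C8, namely C8-C5 and C8-C9. C5-C9 is drawn triple on the left and double on the right.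

Now the reasoning. The forecaster reasoned that the fluorine lone pairs would donate into the empty p orbital of the carbene and temper its reactivity. It judged alkynes to be poorer partners than alkenes for such a carbene. So the forecaster expected a genuine barrier and no nearly barrierless collapse. For the geometry, the forecaster thought that the substituent on C9 would draw electron density toward that end of the alkyne, which is probably mistaken, since an alkyl group usually pushes the π density toward the terminal carbon. In the forecaster's view, the carbene should then approach with its empty orbital turned toward the terminal carbon C5. The forecaster concluded that C8-C5 would be clearly the shorter of the two forming bonds at the transition state. Both distances should stay well above the finished ring bonds. Those long forming bonds and a ring closure releasing energy should make the transition state early. The alkyne should still look much like the reactant, bent only slightly at C5 and C9.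

Now we can turn to the calculation. The path runs in one stage, and its transition state has a single imaginary frequency of 381i cm-1. Take the forming bonds one at a time. The optimised structure has C8-C5 at 2.53 Å at the transition state, and the forecast of 2.25 Å for C8-C5 is 0.28 Å shorter than the calculated value. Turning to the partner bond, the same structure has C8-C9 at 1.96 Å, and the forecast of 2.55 Å for C8-C9 is 0.59 Å longer than the calculated value. The forecast that C8-C5 would be the shorter forming bond does not hold: C8-C9 is the shorter. For scale, the finished ring has C8-C5 at 1.45 Å at the product end of the path and C8-C9 at 1.45 Å.

Lengths are one yardstick, and electron sharing is another. The charges are IAO charges and the bond orders are of Wiberg's kind, in the IAO basis, at B3LYP-D3(BJ)/def2-SVP. The saddle point carries a C8-C5 bond order of 0.35 at the transition state and a C8-C9 bond order of 0.41, while the alkyne carbons still share a C5-C9 bond order of 2.48. C8-C5 has covered 33% of the way to its product bond order, and C8-C9 has covered 40% of the way to its product bond order. On average the two forming bonds stand at 36% of their change in bond order, and the computed structure has a synchronicity of 0.91 at the transition state. As for the look of the saddle point as a whole, the blind forecast that the transition state would be early holds: the transition state is early.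

Which way does charge move on the climb? Partner B has given up 0.09 e of charge at the transition state, and partner A has taken up 0.09 e of charge at the transition state. The frontier orbitals belong beside that, and the gap from the HOMO of partner B to the LUMO of partner A at B3LYP-D3(BJ)/def2-SVP, 5.0 eV, is smaller than the gap from the HOMO of partner A to the LUMO of partner B at B3LYP-D3(BJ)/def2-SVP, 5.7 eV.

That leaves the energies. The level is ωB97M-V/def2-TZVP//B3LYP-D3(BJ)/def2-SVP in the gas phase and the energies are given in free energy (harmonic, 1 M), unless something else is named; a barrier is counted from the complex of the two partners. Pulling each partner into its transition-state geometry has a price, and the electronic distortion energy of partner B at B3LYP-D3(BJ)/def2-SVP in the gas phase, 6.7 kcal/mol, is larger than that of partner A, 0.5 kcal/mol. Set against those costs is an electronic interaction energy of -3.5 kcal/mol between the two distorted partners at the transition state at B3LYP-D3(BJ)/def2-SVP in the gas phase. The same electronic picture, counted from the free molecules, comes to a barrier of 3.8 kcal/mol in electronic energy above the separated molecules at B3LYP-D3(BJ)/def2-SVP in the gas phase. The whole step comes with a reaction energy of -41.5 kcal/mol in free energy (harmonic, 1 M) between the minima at the two ends of the path at ωB97M-V/def2-TZVP//B3LYP-D3(BJ)/def2-SVP in the gas phase. The calculation then gives a barrier of 16.7 kcal/mol in free energy (harmonic, 1 M) above the complex of the two partners at ωB97M-V/def2-TZVP//B3LYP-D3(BJ)/def2-SVP in the gas phase. The blind forecast of 15.0 kcal/mol for the barrier in free energy (harmonic, 1 M) above the complex of the two partners at ωB97M-V/def2-TZVP//B3LYP-D3(BJ)/def2-SVP in the gas phase lies 1.7 kcal/mol under the calculated value and counts as a hit.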